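The methoxy member is `C=CC[N+:7](=[CH2:6])[O-:5].CO[C:1](C)=[CH2:4]>>C=CC[N:7]1[CH2:6][CH2:4][C@@:1](C)(OC)[O:5]1`, and the trifluoromethyl member is `C=CC[N+:7](=[CH2:6])[O-:5].C[C:1](C(F)(F)F)=[CH2:4]>>C=CC[N:7]1[CH2:6][CH2:4][C@:1](C)(C(F)(F)F)[O:5]1`. Read from left to right, both reactions drawn here are of one class: each is a 1,3-dipolar cycloaddition of a nitrone to an alkene.

One change separates the two structures: the group on C1 of the alkene, methoxy in the methoxy member and trifluoromethyl in the trifluoromethyl member. Everything else is shared. The nitrone has N7 at its centre, carrying an allyl group, a double bond to the methylene carbon C6 and a single bond to O5; formally N7 is positive and O5 negative. In the alkene partner, C4 is a bare methylene end, double-bonded to C1, and C1 holds a methyl group plus the varied group. In both members two bonds form, C6-C4 and O5-C1, so the carbon end of the nitrone joins the methylene end of the alkene and its oxygen end joins C1. No bond is drawn as breaking: C6-N7 drops to a single bond, and C4-C1 drops to a single bond. The varied group sits directly on C1, an atom of the new O5-C1 bond. Each product is a neutral saturated ring of five atoms, N7, C6, C4, C1 and O5, with the allyl group still on N7 and its double bond intact. C1 is now a ring atom and a stereocentre, keeping both its substituents.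

The zero of both barriers is the separated molecules; the barriers are given in electronic energy, all of them at B3LYP-D3(BJ)/def2-SVP; both media use one set of geometries, optimised in the gas phase; at 1.0 kcal/mol or less a gap counts as too close to call. In the gas phase, the methoxy member has a barrier of 6.5 kcal/mol and the trifluoromethyl member one of 2.7 kcal/mol; the gap is 3.8 kcal/mol, and the lower barrier is the trifluoromethyl member's. The methoxy member comes to a barrier of 8.3 kcal/mol in a conductor-like polarizable continuum model of toluene, the trifluoromethyl member to one of 4.1 kcal/mol; the gap is 4.2 kcal/mol, and the lower barrier is the trifluoromethyl member's. Between the gas phase and the conductor-like model of toluene the two barriers move by +1.8 kcal/mol (the methoxy member) and +1.4 kcal/mol (the trifluoromethyl member); the gap between the two, counted as the trifluoromethyl member's barrier less the methoxy member's, changes from -3.8 kcal/mol to -4.2 kcal/mol, by 0.4 kcal/mol. With 161 pairs of 208 reactions of this class counted, the median size of a barrier's move is 1.5 kcal/mol, that of a gap's move 0.2 kcal/mol; 0.5 kcal/mol or less is the move of eight gaps in ten; 97 of the pairs have a gap that is called in the gas phase: in the conductor-like model of toluene the order is kept in 87 of these, turned round in none and too close to call in 10; this pair is among those counted. Turning to a further pair of the class, the gap in the gas phase carries over to the conductor-like model of toluene as it is, within 0.5 kcal/mol in eight cases of ten; the barriers themselves move at least twice as far: 1.5 kcal/mol in the median against 0.2 kcal/mol; these numbers leave aside how near the continuum model comes to the truth. Here the gap moves by 0.4 kcal/mol, which is within the allowance of 0.5 kcal/mol; the order of the two holds, with the trifluoromethyl member the lower in the gas phase as in the conductor-like model of toluene.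

How often such an estimate holds was counted on some computed cases of the class; for further cases it may hold less often.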